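The bonds to be made and broken come straight off the drawing `C[N:2]([SiH3:5])[C:3](OC1CC1)=[O:8]>>C/[N:2]=[C:3](\OC1CC1)[O:8][SiH3:5]`: Si5-O8 forms and Si5-N2 breaks. As drawn, from left to right, this step is a 1,3-shift of a silyl group from nitrogen to oxygen.

The starting material, `C[N:2]([SiH3:5])[C:3](=[O:8])OC1CC1`, is a carbamate, and its nitrogen has no hydrogen on it. N2 carries three groups: a methyl group, the silyl group and the carbonyl carbon C3. The silyl group is the plain one, with Si5 bearing three hydrogens and N2 as its one other neighbour. C3 also has three neighbours: N2, O8 through a double bond, and a second oxygen by a single bond. That second oxygen is the ester oxygen of the carbamate, and it leads to a cyclopropyl group, a three-membered ring of carbons joined through one ring carbon. O8 is a plain carbonyl oxygen with C3 as its one neighbour. In the starting material, Si5 and O8 have no bond between them; N2 and C3 stand between them in a chain of four atoms.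

Two other bonds change in the same step, and both are bonds of the carbamate core. N2-C3 rises to a double bond and C3-O8 drops to a single bond. In the product, `C/[N:2]=[C:3](/[O:8][SiH3:5])OC1CC1`, N2 bears the methyl group and C3, while O8 bears C3 and Si5. The methyl group, the three hydrogens on silicon and the cyclopropyl ring are drawn the same on both sides. Both structures are neutral, and they are isomers made of the same atoms.

Counted from the reactant at its lowest located minimum; in this class one molecule passes through the saddle point; all at B3LYP-D3(BJ)/def2-SVP in the gas phase, the geometries and harmonic frequencies too. Zero-point energy is what a molecule's vibrations keep at absolute zero; a barrier takes in its change from starting point to saddle point. A correction of -0.3 kcal/mol leads from 20.0 kcal/mol in electronic energy to 19.7 kcal/mol with zero-point energy. 104 reactions counted for the class: a median correction of -0.5 kcal/mol, four in five between -0.8 kcal/mol and -0.3 kcal/mol. What to try on a further reaction of the class: take off 0.5 kcal/mol, allow a margin of 0.3 kcal/mol; at least four cases in five stayed inside that. Here: 20.0 kcal/mol less 0.5 kcal/mol leaves 19.5 kcal/mol, against 19.7 kcal/mol computed: 0.2 kcal/mol apart, inside the margin.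

How often such an estimate holds was counted on some computed cases of the class; for further cases it may hold less often.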